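Question: how high is the barrier of the step below, and how far does that barrier differ from one level of theory to another?

The reactant `CC(=O)c1ccc(-[c:9]2[n:8][n:7][n:4](C)[n:2]2)o1` holds a five-membered ring of one carbon and four nitrogens. A methyl group sits on N4, whose ring neighbours are N7 and N2. C9, the one ring carbon, is bonded to N8 and N2 and bears a furan ring, attached at a furan carbon next to the oxygen. The other furan carbon next to that oxygen bears an acetyl group. N7 and N8 carry no substituent.

The step as drawn is `CC(=O)c1ccc(-[c:9]2[n:8][n:7][n:4](C)[n:2]2)o1>>CC(=O)c1ccc([C:9]#[N+:2][N-:4]C)o1.[N:8]#[N:7]`.

The step drawn here, read from left to right, is a loss of dinitrogen from a 2,5-disubstituted tetrazole to a nitrile imine.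

Two bonds break, C9-N8 and N4-N7, and this releases N7 and N8 as dinitrogen, `N#N`. The remaining molecule is `CC(=O)c1ccc([C:9]#[N+:2][N-:4]C)o1`, an open chain in which C9 and N2 are drawn with a triple bond, N2 carries a formal positive charge and N4 a formal negative charge. The methyl group stays on N4 and the furan ring on C9.

The saddle point and the minima on both sides were optimised at B3LYP-D3(BJ)/def2-SVP. The levels M06-2X/def2-TZVP and ωB97X-D/def2-TZVP are single points on those geometries. Three questions are open. How high is the saddle point above the reactant? What does each single point give for it? How much energy lies between the two sides?

What follows is electronic energy at B3LYP-D3(BJ)/def2-SVP in the gas phase wherever nothing else is named, with each barrier counted from the reactant at its lowest located minimum.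

The optimisation level gives the step a barrier of 44.0 kcal/mol in electronic energy above the reactant at its lowest located minimum at B3LYP-D3(BJ)/def2-SVP in the gas phase. The first of the two single points gives a barrier of 51.4 kcal/mol in electronic energy above the reactant at its lowest located minimum at M06-2X/def2-TZVP//B3LYP-D3(BJ)/def2-SVP in the gas phase. The other single point gives a barrier of 52.4 kcal/mol in electronic energy above the reactant at its lowest located minimum at ωB97X-D/def2-TZVP//B3LYP-D3(BJ)/def2-SVP in the gas phase.

Now the two sides of the step. The optimisation level gives a 24.8 kcal/mol reaction energy in electronic energy between the separate, relaxed molecules of the two sides at B3LYP-D3(BJ)/def2-SVP in the gas phase. Next comes a 22.8 kcal/mol reaction energy in electronic energy between the separate, relaxed molecules of the two sides at M06-2X/def2-TZVP//B3LYP-D3(BJ)/def2-SVP in the gas phase. The last entry is a 25.5 kcal/mol reaction energy in electronic energy between the separate, relaxed molecules of the two sides at ωB97X-D/def2-TZVP//B3LYP-D3(BJ)/def2-SVP in the gas phase.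

How far does each barrier lie from the one at the optimisation level? Taking the single points in the same order, with B3LYP-D3(BJ)/def2-SVP as the reference, M06-2X/def2-TZVP//B3LYP-D3(BJ)/def2-SVP gives a barrier, counted from the reactant at its lowest located minimum, that is 7.4 kcal/mol higher, in electronic energy in the gas phase. With B3LYP-D3(BJ)/def2-SVP as the reference, ωB97X-D/def2-TZVP//B3LYP-D3(BJ)/def2-SVP gives a barrier, counted from the reactant at its lowest located minimum, that is 8.4 kcal/mol higher, in electronic energy in the gas phase.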